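`CC[S:3]([CH2:6][CH3:8])=[N:5]S(=O)(=O)c1ccc(Br)cc1`

The bonds that have to be made and broken are H8-N5, H8-C8 and C6-S3, in the reaction `CC[S:3]([CH2:6][CH3:8])=[N:5]S(=O)(=O)c1ccc(Br)cc1>>[CH2:8]=[CH2:6].CC[S:3][NH:5]S(=O)(=O)c1ccc(Br)cc1`. As drawn, from left to right, this step is a syn elimination of a sulfilimine over five centres, the nitrogen taking the beta hydrogen, giving an alkene and a sulfenamide.

The reactant `CC[S:3]([CH2:6][CH3:8])=[N:5]S(=O)(=O)c1ccc(Br)cc1` is built round sulfur S3, which carries two ethyl groups and a double bond to nitrogen N5. One of these ethyl groups holds the reacting atoms: C6 is its methylene carbon, bonded to S3, and C8 is its methyl carbon, bearing H8 and two further hydrogens. N5 has no hydrogen in the reactant; its remaining bond goes to the sulfur of a sulfonyl group, and that sulfur also bears two oxygens and a benzene ring with a bromine para to it. H8 passes from C8 to N5: H8-C8 breaks and H8-N5 forms. C6-S3 breaks as well, which takes the labelled ethyl group off sulfur. C8-C6 rises to a double bond. The new molecules are ethene `[CH2:8]=[CH2:6]`, made of C6 and C8, and the sulfenamide `CC[S:3][NH:5]S(=O)(=O)c1ccc(Br)cc1`, where S3 bears one ethyl group and a single bond to N5, and N5 bears the former H8 and the sulfonyl group.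

Counted from the reactant at its lowest located minimum: electronic energies, gas phase, geometries from B3LYP-D3(BJ)/def2-SVP throughout. At M06-2X/def2-TZVP this step's barrier is 34.1 kcal/mol, at ωB97M-V/def2-TZVP 35.1 kcal/mol: a move by +1.0 kcal/mol. The median move among 95 steps of its class computed alike is +1.2 kcal/mol; eight of ten moves range from +0.8 kcal/mol to +1.6 kcal/mol: this step lies inside that span. Take what M06-2X/def2-TZVP gives for the barrier of a next step computed alike, add the class's median, and the result estimates the ωB97M-V/def2-TZVP barrier within an allowance of 0.4 kcal/mol: eight of ten or more of the counted steps lay inside. This step's own barriers, 34.1 kcal/mol at M06-2X/def2-TZVP and 35.1 kcal/mol at ωB97M-V/def2-TZVP, differ by 1.0 kcal/mol; the median puts the sum at 35.3 kcal/mol, a distance of 0.2 kcal/mol: within the allowance. This step is one of the 95 steps counted.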